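How far does the barrier of this step differ from one level of theory to the next?

Let us start with the drawing, because everything else hangs on it: `FC(F)[C:7]1=[CH:3][C@@H:4]2[CH:1]=[CH:11][C@H:8]1[CH2:9][CH2:5]2>>FC(F)[c:7]1[cH:3][cH:4][cH:1][cH:11][cH:8]1.[CH2:9]=[CH2:5]`. A difluoromethyl group sits on C7, one end of the C3-C7 double bond. C7 is bonded directly to the bridgehead carbon C8, while the other bridgehead, C4, is reached from C7 through C3. C3 carries a hydrogen, as do C1 and C11, the two carbons of the second ring double bond. Between the bridgeheads runs a bridge of two methylene carbons, C9 bonded to C8 and C5 bonded to C4.

The step drawn here, read from left to right, is a retro-Diels-Alder loss of an alkene from a bicyclooctadiene to an arene.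

Now read off what has to change. Two bonds break, C4-C5 and C8-C9. C9-C5 rises to a double bond, and those two methylene carbons leave as ethene. The six carbons C7, C3, C4, C1, C11 and C8 remain as the ring of the arene, with the difluoromethyl group still on C7.

The saddle point of this step and the minima on both sides were optimised at B3LYP-D3(BJ)/def2-SVP. Every other level that we meet here is a single point on those structures. So there are three things to ask. How high is the barrier at the level of the optimisation? What do the other levels give for this very saddle point? And what do they give for the two sides of the reaction?

Before any number, one convention: energies are given in electronic energy at B3LYP-D3(BJ)/def2-SVP in the gas phase, unless something else is named, and a barrier is counted from the reactant at its lowest located minimum. The calculation finds a barrier of 29.3 kcal/mol in electronic energy above the reactant at its lowest located minimum at B3LYP-D3(BJ)/def2-SVP in the gas phase. A single point on the same structures yields a barrier of 26.9 kcal/mol in electronic energy above the reactant at its lowest located minimum at B3LYP-D3(BJ)/def2-TZVP//B3LYP-D3(BJ)/def2-SVP in the gas phase. The next one brings a barrier of 34.9 kcal/mol in electronic energy above the reactant at its lowest located minimum at M06-2X/6-31G(d)//B3LYP-D3(BJ)/def2-SVP in the gas phase. The set closes with a barrier of 32.9 kcal/mol in electronic energy above the reactant at its lowest located minimum at M06-2X/def2-TZVP//B3LYP-D3(BJ)/def2-SVP in the gas phase.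

Now the two sides of the reaction, with the arene and ethene apart from each other. The optimised structures carry a reaction energy of -0.6 kcal/mol in electronic energy between the separate, relaxed molecules of the two sides at B3LYP-D3(BJ)/def2-SVP in the gas phase. The next single point yields a reaction energy of -6.4 kcal/mol in electronic energy between the separate, relaxed molecules of the two sides at B3LYP-D3(BJ)/def2-TZVP//B3LYP-D3(BJ)/def2-SVP in the gas phase. After it comes a reaction energy of 4.6 kcal/mol in electronic energy between the separate, relaxed molecules of the two sides at M06-2X/6-31G(d)//B3LYP-D3(BJ)/def2-SVP in the gas phase. The set closes with a reaction energy of 0.2 kcal/mol in electronic energy between the separate, relaxed molecules of the two sides at M06-2X/def2-TZVP//B3LYP-D3(BJ)/def2-SVP in the gas phase.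

That leaves your question itself, taken level by level in the same order. Going from B3LYP-D3(BJ)/def2-SVP to B3LYP-D3(BJ)/def2-TZVP//B3LYP-D3(BJ)/def2-SVP, in electronic energy in the gas phase, lowers the barrier, counted from the reactant at its lowest located minimum, by 2.3 kcal/mol. Next, going from B3LYP-D3(BJ)/def2-SVP to M06-2X/6-31G(d)//B3LYP-D3(BJ)/def2-SVP, in electronic energy in the gas phase, raises the barrier, counted from the reactant at its lowest located minimum, by 5.7 kcal/mol. And going from B3LYP-D3(BJ)/def2-SVP to M06-2X/def2-TZVP//B3LYP-D3(BJ)/def2-SVP, in electronic energy in the gas phase, raises the barrier, counted from the reactant at its lowest located minimum, by 3.7 kcal/mol.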